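The groups on and next to the reacting atoms can be read straight off the reaction as drawn: `COC(OC)[CH2:4][C:2](=O)[CH:1]=[N+:5]=[N-:9]>>COC(OC)[CH2:4][CH:1]=[C:2]=O.[N:5]#[N:9]`. C1 carries one hydrogen and is doubly bound to N5, and N5 is doubly bound to N9. C2 is a carbonyl carbon, doubly bound to its oxygen and singly bound to C1 and C4. C4 is a methylene carbon. Its neighbour outside the reacting atoms is the carbon of a dimethyl acetal, which holds one hydrogen and two methoxy groups.

The step drawn here, read from left to right, is a Wolff rearrangement.

What stands on each side of the arrow? On the left is one neutral molecule, `COC([CH2:4][C:2](=O)[CH:1]=[N+:5]=[N-:9])OC`, a diazo ketone with a formal positive charge on N5 and a formal negative charge on N9. On the right are two molecules with no formal charges: the ketene `COC(CC=C=O)OC` and dinitrogen, `[N:5]#[N:9]`, which is built from N5 and N9.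

Which bonds form and which break? C4-C1 forms and C4-C2 breaks, so the methylene carbon C4 changes its partner from C2 to C1. C1-N5 breaks as well, and this releases N5 and N9 as a separate molecule. That makes one bond formed and two broken, all in the same step. C2-C1, drawn single in the reactant, rises to a double bond. N5-N9, drawn double in the reactant, is drawn triple in the product.

What becomes of the groups at the reacting atoms? C1 keeps its hydrogen and now bears C4 in place of N5. C2 keeps its oxygen, and in the ketene it is bound to that oxygen and to C1 alone. C4 keeps its two hydrogens and stays bound to the acetal carbon. The acetal carbon and its two methoxy groups are drawn alike on both sides of the arrow.

The calculation followed a path from the saddle point of this step down to both ends. How far have the forming and breaking bonds come at that saddle point, and where does this step stand among the others of its class?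

Energies are electronic, at B3LYP-D3(BJ)/def2-SVP in the gas phase, counted from the minimum at the reactant end of the path; how far a bond has come means the share made of its change in Wiberg bond order between the path's two ends. 43.1 kcal/mol up to the saddle point, -23.6 kcal/mol from end to end of the path. The saddle point has C4-C1 at 2.21 Å (bond order 0.18), C4-C2 at 1.59 Å (bond order 0.81) and C1-N5 at 2.21 Å (bond order 0.20).

The 90 steps of its class, computed alike, have a median of 40% for how far the three forming and breaking bonds have come at the saddle point, and eight of ten lie between 39% and 41%; here it is 40% on the mean: this step lies at that median. Of these steps the half with a reaction energy of -23.2 kcal/mol or under has its saddle points at a median of 40%, the other half at 40%: within a point of each other: in this class the two halves do not part; this step is of the more downhill half. From class to class: of the 87 classes computed alike, the third whose median reaction energies are the most downhill (-107.9 kcal/mol to -31.5 kcal/mol) has its classes' saddle points at a median of 27%, the middle third 39%, the third at the uphill end (-9.5 kcal/mol to +39.7 kcal/mol) 51%; this step's class, at -23.2 kcal/mol, is of the middle third; for related steps textbooks know this direction, the more downhill the earlier the saddle point, as the Hammond postulate. In this step's class the bonds have come within one point of the class's median in eight of ten or more of the steps: so much to allow for on a next step of the class. With the geometries unchanged, a better level, ωB97M-V/def2-TZVP, gives this step a barrier of 32.9 kcal/mol and a reaction energy of -33.9 kcal/mol. At ωB97M-V/def2-TZVP the median reaction energy for this step's class would be about -33 kcal/mol in place of -23.2 kcal/mol.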